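`C[C@@H](c1cccc([N+](=O)[O-])c1)[CH:4]=[O+:7][BH3-:8]`

H8-C4 has to form and B8-H8 has to break: one bond made, one bond lost, and the same hydrogen, H8, belongs to both of them. The reaction as drawn is `C[C@@H](c1cccc([N+](=O)[O-])c1)[CH:4]=[O+:7][BH3-:8]>>C[C@@H](c1cccc([N+](=O)[O-])c1)[CH2:4][O:7][BH2:8]`. As drawn, from left to right, this step is a hydride shift from boron to carbon in the Lewis adduct of a borane and a carbonyl compound.

Read the left side atom by atom. C4 carries one hydrogen of its own and is drawn with a double bond to O7, and O7 bears a positive formal charge. B8 is joined to O7, holds H8 and two further hydrogens, and bears a negative formal charge. C4 is also joined to a stereocentre, which carries a methyl group and a benzene ring with a nitro group. On the right side, the former H8 is bonded to C4, which now holds two hydrogens, and B8 keeps two hydrogens. The formal charges on the boron and on O7 are gone. C4-O7 drops to a single bond as drawn. O7 is joined to B8 on both sides of the arrow. The stereocentre and the ring are drawn alike on the two sides, so neither enters the bond changes.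

H8 thus has to pass from B8 to C4 within one step. Where on the path does the transition state lie? The transition state lies at 1% of the stretch of the path in which the bonds change.

Next comes the height of that point. Barriers are counted from the minimum at the reactant end of the path; unless something else is named they are given in electronic energy, in the gas phase, at B3LYP-D3(BJ)/def2-SVP. How high does the path climb from the reactant end to the transition state? The calculation finds a barrier of 14.8 kcal/mol in electronic energy above the minimum at the reactant end of the path at B3LYP-D3(BJ)/def2-SVP in the gas phase. Beside it stands a barrier of 13.4 kcal/mol in electronic energy above the minimum at the reactant end of the path at ωB97M-V/def2-TZVP//B3LYP-D3(BJ)/def2-SVP in the gas phase.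

The bonds at the transition state are the next matter. Bond orders are Wiberg bond orders in the IAO basis and charges are IAO charges. How much of their change in bond order have H8-C4 and B8-H8 made at the transition state? The two forming and breaking bonds have made 6% of their change in bond order at the transition state, on average: by that measure (under 40% early, over 60% late) it is early; where it lies on the way, in per cent of the stretch, is another measure.

The atoms to watch along the path are C4, H8 and B8. Where does H8 stand between B8 and C4 further along the path? At 48% of the stretch of the path in which the bonds change the electronic energy at B3LYP-D3(BJ)/def2-SVP in the gas phase is 2.3 kcal/mol below the minimum at the reactant end of the path, with H8-C4 at 1.27 Å (bond order 0.58), B8-H8 at 1.45 Å (0.31).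

Look again at H8-C4 and B8-H8: at 97% of that stretch the energy is -15.5 kcal/mol, with H8-C4 at 1.12 Å (bond order 0.88), B8-H8 at 1.99 Å (0.05). At 97% of that stretch the path is not yet at its end: the energy there lies 23.8 kcal/mol above the minimum at the product end of the path. The step has a reaction energy of -39.3 kcal/mol in electronic energy between the minima at the two ends of the path at B3LYP-D3(BJ)/def2-SVP in the gas phase.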